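Which groups sit on the reacting atoms of the step `O=[N+]([O-])c1cccc(/[N:2]=[CH:4]/[CH:6]=[N+:5]=[N-:1])c1>>O=[N+]([O-])c1cccc(-[n:2]2[n:1][n:5][cH:6][cH:4]2)c1`? N2 is the imine nitrogen, and it carries a phenyl ring with a nitro group meta to N2. N2 is double-bonded to C4. C4 and C6 each carry one hydrogen and are joined by a single bond. C6 is the carbon of the diazo group and is double-bonded to N5, which has a formal positive charge. N5 is double-bonded to the terminal atom N1, which has a formal negative charge.

The step drawn here, read from left to right, is a ring closure of an alpha-diazoimine to a 1,2,3-triazole.

Which bonds change between these atoms? One new bond forms: N2-N1 joins the imine nitrogen to the terminal diazo nitrogen. N2-C4 drops to a single bond. C4-C6 rises to a double bond. The carbon-nitrogen double bond of the diazo group becomes a single bond in the product as drawn with localised bonds.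

What is new in the product? The product has a five-membered ring of three nitrogens and two carbons. N2 now bears the aryl ring, C4 and N1, and N1 and N5 now carry zero formal charge.

The two barriers are taken from the minimum at the reactant end of the path; one level serves throughout, B3LYP-D3(BJ)/def2-SVP, for geometries and harmonic frequencies too; free energies are for an ideal gas at 1 atm, 298.15 K; in this class one molecule passes through the saddle point. Three terms lead from the electronic barrier to the free energy of activation: zero-point energy, thermal enthalpy, and minus the temperature times the entropy, each as a change. This step has an electronic barrier of 7.8 kcal/mol; in free energy it stands at 8.4 kcal/mol: a correction of +0.6 kcal/mol. By itself the entropy term is +1.3 kcal/mol: on one molecule's way to the saddle point, translation and nearly all rotation stay as they were. The class is counted over 38 steps: their median correction is +0.8 kcal/mol, and four in five of them fall between +0.2 kcal/mol and +1.1 kcal/mol; the step told here lies inside that range. For a further step of the class: its electronic barrier plus 0.8 kcal/mol, margin 0.6 kcal/mol: enough in at least four of five counted steps. Checked on this step itself: 8.6 kcal/mol from the rule, 8.4 kcal/mol from the calculation, a distance of 0.2 kcal/mol, inside the margin.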